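Reacting atoms and what sits on them, straight off the drawing: `CC(C)C[C:3]([C:10](C)=[O:6])=[C:8]=[O:9].FC(F)(F)[CH:1]=[O:7]>>CC(C)C[C:3]1=[C:10](C)[O:6][C@@H:1](C(F)(F)F)[O:7][C:8]1=[O:9]`. As drawn, from left to right, this step is a [4+2] cycloaddition of an alpha-oxoketene with a carbonyl compound to a 1,3-dioxin-4-one. Take the first molecule, `C[C:10](=[O:6])[C:3](=[C:8]=[O:9])CC(C)C`. Its ketene carbon C8 is double-bonded to O9 and to C3. C3 carries two substituents: an isobutyl group, attached through its methylene carbon, and an acetyl group, whose carbonyl carbon is C10. C10 bears a methyl group and is double-bonded to O6. Read along the chain O6, C10, C3, C8: a double bond at O6-C10, a single bond at C10-C3, a double bond at C3-C8. The second molecule, `[O:7]=[CH:1]C(F)(F)F`, is trifluoroacetaldehyde: C1 bears one hydrogen and a trifluoromethyl group and is double-bonded to O7. Neither molecule carries a formal charge.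

Now the bond changes. Two bonds form, both carbon-oxygen and both between the two molecules: O6-C1 forms and C8-O7 forms. Note for later: C1 and C8 are the two carbons that each gain a bond to an oxygen of the other molecule. O6-C10 drops to a single bond. C10-C3 rises to a double bond. C3-C8 drops to a single bond. C1-O7 drops to a single bond. Nothing is drawn as breaking. The product, `C[C:10]1=[C:3](CC(C)C)[C:8](=[O:9])[O:7][C@H:1](C(F)(F)F)[O:6]1`, has a new six-membered ring of C3, C10, O6, C1, O7 and C8. Its carbon-carbon double bond carries the methyl group on C10 and the isobutyl group on C3. O9 stays outside the ring as the carbonyl oxygen on C8. C1 now sits between two ring oxygens, bears the hydrogen and the trifluoromethyl group, and is drawn with one defined configuration.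

Gas phase, electronic energies, barriers from the complex of the two partners; the geometries come from B3LYP-D3(BJ)/def2-SVP. Counted from the separated molecules this step's barrier at B3LYP-D3(BJ)/def2-SVP is 0.0 kcal/mol: the two first bind to a complex 9.7 kcal/mol below them, and it is from that complex that the climb to the saddle point starts; so the barriers here count from it. The depth of the complex is no sharp number here: in a double-zeta basis close partners borrow each other's basis functions, and that lowers both the complex and the transition state by a few kcal/mol against the separated molecules. The barrier of this step: 9.7 kcal/mol at B3LYP-D3(BJ)/def2-SVP; 9.8 kcal/mol at B3LYP-D3(BJ)/def2-TZVP; the move, +0.1 kcal/mol. That move has a median of +1.7 kcal/mol in its class (248 steps computed alike) and runs from +0.8 kcal/mol to +2.4 kcal/mol in eight of ten: this step lies under the lower end of that span. What to allow for on a next step of this class computed alike: 0.9 kcal/mol around the barrier at B3LYP-D3(BJ)/def2-SVP with the class's median added, as in eight of ten or more of these steps. On this step itself 9.7 kcal/mol with the median added gives 11.4 kcal/mol, 1.6 kcal/mol from the 9.8 kcal/mol at B3LYP-D3(BJ)/def2-TZVP: outside that allowance; taken as it is, the barrier at B3LYP-D3(BJ)/def2-SVP misses that at B3LYP-D3(BJ)/def2-TZVP by 0.1 kcal/mol; this step is one of the 248 steps counted.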